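`C[Si](C)(C)C[C:4]1=[CH:9][N:8](C)[C:6](=[O:3])[C:5]1=O>>C[Si](C)(C)C[C:4](/[CH:9]=[N:8]/C)=[C:5]=O.[C-:6]#[O+:3]`

`C[N:8]1[CH:9]=[C:4](Cc2ccccc2)[C:5](=O)[C:6]1=[O:3]>>C/[N:8]=[CH:9]/[C:4](Cc1ccccc1)=[C:5]=O.[C-:6]#[O+:3]`

Each of the two reactions drawn here, read from left to right, is a loss of carbon monoxide from a pyrrole-2,3-dione to an imidoylketene.

Same in both: the whole reacting core. The reactant is a five-membered ring of one nitrogen and four carbons, with two neighbouring carbonyl groups. Going round it: N8 carries a methyl group and is bonded to C9 and C6; C9 has one hydrogen and a double bond to C4; C4 is bonded to C5, the ketone carbon; C6 has a double bond to O3 and links C5 to N8.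

Two bonds break in both reactions: N8-C6 and C6-C5. That takes C6 out of the ring with O3 still on it, and the pair leaves as carbon monoxide. What remains is an open chain. N8-C9 rises to a double bond, C4-C9 drops to a single bond, and C5-C4 rises to a double bond; in the departing carbon monoxide, C6-O3 rises to a triple bond. Note for later: C5 keeps its oxygen, so the ketene end is C4, C5 and that oxygen, and the imine end is C9 and N8, methyl group still on N8.

The one change is the group on C4. In the (trimethylsilyl)methyl member, C4 carries a methylene bearing a silicon atom with three methyl groups; in the benzyl member, that methylene bears a phenyl ring. Neither breaking bond ends at C4, but C4 is right next to C5, which loses C6, and C4 stands in both C4-C9 and C5-C4. The group stays on C4 in the product, so each member gives its own imidoylketene, plus carbon monoxide.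

Both members' barriers are counted from the reactant at its lowest located minimum; the kind of energy and the level stay the same throughout: electronic energy, at B3LYP-D3(BJ)/def2-SVP; each structure is the one optimised in the gas phase, with the solvent model added by a single-point calculation; gaps of 1.0 kcal/mol or less are left uncalled.

The (trimethylsilyl)methyl member's barrier stands at 47.4 kcal/mol and the benzyl member's at 46.1 kcal/mol in the gas phase, a gap of 1.3 kcal/mol with the benzyl member as the lower.

In a conductor-like polarizable continuum model of toluene one finds a barrier of 50.1 kcal/mol for the (trimethylsilyl)methyl member and of 48.7 kcal/mol for the benzyl member; between the two lies a gap of 1.4 kcal/mol, the benzyl member being the lower.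

The barriers move by +2.7 kcal/mol for the (trimethylsilyl)methyl member and by +2.6 kcal/mol for the benzyl member between the gas phase and the conductor-like model of toluene: the gap (the benzyl member's barrier less the (trimethylsilyl)methyl member's) goes from -1.3 kcal/mol to -1.4 kcal/mol and so moves by 0.1 kcal/mol.

Taking the counted pairs of the class together, 252 pairs of 158 reactions, the sizes of the moves have these medians: 2.8 kcal/mol for a barrier, 0.3 kcal/mol for a gap; for eight of ten gaps the move is 0.7 kcal/mol or less; the order that is called in the gas phase, in 186 pairs, stands in the conductor-like model of toluene in 181, is turned round in none and is too close to call in 5; this pair is among those counted.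

If a further pair of this class is in question, take the gap in the gas phase as the estimate of the gap in the conductor-like model of toluene, usually to within 0.7 kcal/mol; a single barrier is another matter: its median move, 2.8 kcal/mol, is at least twice the gap's, 0.3 kcal/mol; how true the continuum model is lies outside these numbers.

This pair's gap moves by 0.1 kcal/mol, within the allowance of 0.7 kcal/mol; the benzyl member has the lower barrier in the gas phase and in the conductor-like model of toluene alike: the order holds.

How often such an estimate holds was counted on some computed cases of the class; for further cases it may hold less often.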